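`CN(C)C(=O)[C:4]([O:7][CH2:3][C:9]#[CH:8])=[CH2:2]`

A dimethylamide group sits on C4, which also carries the ether oxygen O7 and the methylene end C2, in the step `CN(C)C(=O)[C:4]([O:7][CH2:3][C:9]#[CH:8])=[CH2:2]>>CN(C)C(=O)[C:4](=[O:7])[CH2:2][CH:8]=[C:9]=[CH2:3]`. On the far side of O7 stands the methylene carbon C3, joined to the alkyne carbon C9, and the alkyne ends in C8, which bears one hydrogen. What must be known before any energy is asked for? Which bonds change, and the drawing tells that. C2-C8 forms and O7-C3 breaks, and the reacting atoms make a ring of six atoms at the transition state. C2-C4 drops to a single bond and C4-O7 rises to a double bond. C4 ends as a ketone carbon beside the amide carbonyl. C3-C9 rises to a double bond and C9-C8 drops to a double bond, which leaves an allene over C8, C9 and C3. As drawn, from left to right, this step is a propargyl Claisen-type [3,3]-sigmatropic rearrangement to an allene.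

What could be said of the energy from the structures alone? The forecaster reasoned that the amide group on C4 would raise the barrier a little. It reasoned that bending the linear propargyl unit toward the forming bond should cost more than bending an allyl fragment. The forecaster thought the allene should reduce the energy released. It expected the strong carbonyl double bond and its conjugation with the amide to keep the step clearly downhill.

How high is the saddle point, then, and counted from where? Energies are given in electronic energy at ωB97M-V/def2-TZVP//B3LYP-D3(BJ)/def2-SVP in the gas phase, unless something else is named, and a barrier is counted from the reactant at its lowest located minimum. The calculation gives a barrier of 29.1 kcal/mol in electronic energy above the reactant at its lowest located minimum at ωB97M-V/def2-TZVP//B3LYP-D3(BJ)/def2-SVP in the gas phase. The blind forecast of 30.0 kcal/mol for the barrier in electronic energy above the reactant at its lowest located minimum at ωB97M-V/def2-TZVP//B3LYP-D3(BJ)/def2-SVP in the gas phase lies 0.9 kcal/mol over the calculated value and counts as a hit.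

Is that bare electronic figure the one to quote? Zero-point energy comes next, and the count stands at a barrier of 27.7 kcal/mol in electronic energy with zero-point energy above the reactant at its lowest located minimum at ωB97M-V/def2-TZVP//B3LYP-D3(BJ)/def2-SVP in the gas phase. Going from electronic energy to electronic energy with zero-point energy at B3LYP-D3(BJ)/def2-SVP in the gas phase lowers the barrier, counted from the reactant at its lowest located minimum, by 1.4 kcal/mol. Enthalpy brings a barrier of 27.3 kcal/mol in enthalpy above the reactant at its lowest located minimum at ωB97M-V/def2-TZVP//B3LYP-D3(BJ)/def2-SVP in the gas phase. Going from electronic energy to enthalpy at B3LYP-D3(BJ)/def2-SVP in the gas phase lowers the barrier, counted from the reactant at its lowest located minimum, by 1.8 kcal/mol. Free energy has to be asked about too, and here the saddle point stands at a barrier of 28.3 kcal/mol in free energy (harmonic, 1 atm) above the reactant at its lowest located minimum at ωB97M-V/def2-TZVP//B3LYP-D3(BJ)/def2-SVP in the gas phase. Going from electronic energy to free energy (harmonic, 1 atm) at B3LYP-D3(BJ)/def2-SVP in the gas phase moves the barrier, counted from the reactant at its lowest located minimum, by 0.8 kcal/mol, which counts as about the same.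

What of the softest vibrations? The treatment of low modes after Grimme places each vibration's entropy between that of a harmonic oscillator and that of a free rotor, closer to the rotor the softer the vibration, while zero-point energy and enthalpy stay harmonic. That treatment yields a barrier of 28.2 kcal/mol in free energy (low modes after Grimme, 1 atm) above the reactant at its lowest located minimum at ωB97M-V/def2-TZVP//B3LYP-D3(BJ)/def2-SVP in the gas phase. Going from electronic energy to free energy (low modes after Grimme, 1 atm) at B3LYP-D3(BJ)/def2-SVP in the gas phase moves the barrier, counted from the reactant at its lowest located minimum, by 0.9 kcal/mol, which counts as about the same. And the standard state? The harmonic treatment has a barrier of 28.3 kcal/mol in free energy (harmonic, 1 M) above the reactant at its lowest located minimum at ωB97M-V/def2-TZVP//B3LYP-D3(BJ)/def2-SVP in the gas phase. The treatment of low modes has a barrier of 28.2 kcal/mol in free energy (low modes after Grimme, 1 M) above the reactant at its lowest located minimum at ωB97M-V/def2-TZVP//B3LYP-D3(BJ)/def2-SVP in the gas phase.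

Does the starting point of the count need checking as well? The minimum at the reactant end of the path is a starting point of its own, with a barrier of 27.2 kcal/mol in electronic energy above the minimum at the reactant end of the path at ωB97M-V/def2-TZVP//B3LYP-D3(BJ)/def2-SVP in the gas phase.

Where does the step lead? The path ends with a -27.5 kcal/mol reaction energy in electronic energy between the minima at the two ends of the path at ωB97M-V/def2-TZVP//B3LYP-D3(BJ)/def2-SVP in the gas phase. The same path also carries a -29.3 kcal/mol reaction energy in electronic energy between the minima at the two ends of the path at B3LYP-D3(BJ)/def2-SVP in the gas phase. The two sides show a -25.6 kcal/mol reaction energy in electronic energy between the separate, relaxed molecules of the two sides at ωB97M-V/def2-TZVP//B3LYP-D3(BJ)/def2-SVP in the gas phase. The blind forecast of -15.0 kcal/mol for the reaction energy in electronic energy between the separate, relaxed molecules of the two sides at ωB97M-V/def2-TZVP//B3LYP-D3(BJ)/def2-SVP in the gas phase lies 10.6 kcal/mol over the calculated value.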